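In `CC(=O)OC[C:6](COC(C)=O)=[C:7]=O.C[C:2]#[CH:3]>>CC(=O)OC[C:6]1(COC(C)=O)[C:7](=O)[C:2](C)=[CH:3]1`, two bonds have to be made, C6-C3 and C7-C2. As drawn, from left to right, this step is a [2+2] cycloaddition of a ketene with an alkyne to a cyclobutenone. The drawn structures mark no bond as broken outright; what gives way is multiple bonding. C6-C7 drops to a single bond, and C2-C3, the triple bond of the alkyne, drops to a double bond. In the ketene `CC(=O)OC[C:6](=[C:7]=O)COC(C)=O`, C6 is double-bonded to C7, and C7 is double-bonded to oxygen and carries no other substituent. C6 bears two identical acetoxymethyl groups, each a methylene group joined through oxygen to an acetyl group, so C6 has no hydrogen. These two ester groups hold no bond that changes in this step. The alkyne `[CH:3]#[C:2]C` is propyne: C2 bears the methyl group and C3 bears one hydrogen. The two ends of the alkyne therefore differ, and the labels fix the connectivity: the methyl-bearing C2 joins the carbonyl carbon C7, and the terminal C3 joins C6. The product `CC(=O)OC[C:6]1(COC(C)=O)[CH:3]=[C:2](C)[C:7]1=O` contains a four-membered carbocycle of C6, C7, C2 and C3, closed by the two new bonds. In that ring, C6 bears both acetoxymethyl groups, C7 is a ketone carbon, and the remaining double bond lies between C2, with its methyl group, and C3, with its hydrogen. Barriers from the separated molecules, in electronic energy, in the gas phase, on geometries optimised at B3LYP-D3(BJ)/def2-SVP. The barrier of this step: 21.1 kcal/mol at B3LYP-D3(BJ)/def2-SVP; 25.1 kcal/mol at B3LYP-D3(BJ)/def2-TZVP; the move, +4.0 kcal/mol. The 51 steps of its class computed alike show +2.9 kcal/mol in the median for that change, eight of ten between +2.2 kcal/mol and +3.8 kcal/mol: this step lies over the upper end of that span. In eight of ten or more of these steps the class's median, added to the barrier at B3LYP-D3(BJ)/def2-SVP, gave the barrier at B3LYP-D3(BJ)/def2-TZVP to within 0.9 kcal/mol: on a next step of the class computed alike allow for that much. For this step the sum is 24.0 kcal/mol and the barrier at B3LYP-D3(BJ)/def2-TZVP 25.1 kcal/mol: 1.1 kcal/mol apart, outside the allowance; without the median added the miss is 4.0 kcal/mol; this step is itself among the 51 steps counted.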